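At the transition state of this step, which end of the azide is closer to its new bond? The step as drawn: `C(=O)(C1=C(c2ccccc2)OC(=C([C@@H]1c1sc(cc1)Cl)[C:5]#[CH:3])N)OCC.c1(C[N:1]=[N+:9]=[N-:7])ccc(cc1)F>>c1(ccc(s1)[C@H]1C(=C(OC(c2ccccc2)=C1C(OCC)=O)N)[c:5]1[n:7][n:9][n:1](Cc2ccc(F)cc2)[cH:3]1)Cl`. This is a cycloaddition of an azide to a terminal alkyne that gives the 1,4-triazole.

Read the drawing first. The substrate carries its alkyne on a six-membered ring that holds one oxygen. C3 is the terminal alkyne carbon and bears a hydrogen, while C5 is joined to the ring. That ring carbon is bonded to the carbon with the amino group and to the carbon with the chlorothiophene ring. The ester group and the phenyl group sit on the two remaining ring carbons. In the fluorobenzyl azide, N1 carries the benzylic methylene, N9 is the central nitrogen and N7 the terminal one. The new bonds are C3-N1 and C5-N7, and the bonds to watch beside them are C3-C5, N1-N9 and N9-N7. How far apart are the new bonding partners at the transition state, how much bonding do they share there, does charge pass from one molecule to the other, and what does the step cost in energy? Both energies and geometries stem from OrbMol v2, a neural network potential. The potential was fitted to ωB97M-V/def2-TZVPD. Geometries and energies both include a correction from a small network trained on similar steps at the potential's target DFT level.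

At the saddle point, C3-N1 in the transition structure, 2.09 Å, is shorter than C5-N7, 2.25 Å. For scale, the product has a C3-N1 length of 1.35 Å at the end of the path and C5-N7 measuring 1.36 Å at the end of the path.

Next, the bond orders: GFN2-xTB supplied charges and Wiberg bond orders. The calculation yields C3-N1 with a bond order of 0.26 at the saddle and C5-N7 with a bond order of 0.22. Among the bonds of the two partners, the computed structure has C3-C5 with a bond order of 2.51, N1-N9 with a bond order of 1.47 and N9-N7 with a bond order of 2.08.

Which partner gives electrons to the other? The substrate has given up electron density at the transition state, and the fluorobenzyl azide has taken up electron density at the saddle point.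

That leaves the energy. For the figures that come now, gas-phase electronic energy is meant, counted from the two partners' complex. How high is the climb to this transition state? The calculation returns an activation barrier of 29.1 kcal/mol. And where does the step come out on the product side? The same computation yields an energy change of -67.0 kcal/mol from start to end of the path. One arrangement and conformer of the partners was followed, and a lower one may exist. The drawing leaves out a hydrogen bond from a hydrogen on nitrogen to N7, present at the transition state and at the end.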